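How high is the barrier in the step `[CH:1]#[N+:3][CH2-:9].C/[CH:2]=[CH:4]\CC#N>>C[C@@H:2]1[CH:1]=[N:3][CH2:9][C@@H:4]1CC#N`, and what does its transition state look like?

The forecaster reasoned at first sight that the ylide in this pair should be very reactive, because its highest occupied orbital should lie high. That first thought is a good place for us to begin, but let us put names on things before going further.

As drawn, from left to right, this step is a 1,3-dipolar cycloaddition of a nitrile ylide to an alkene.

Partner A is `[CH:1]#[N+:3][CH2-:9]`, which bears C1, N3 and C9, and partner B is `C/[CH:2]=[CH:4]\CC#N`, which bears C2 and C4. Read the drawing atom by atom. C1 is joined to N3 by a triple bond, N3 carries the formal positive charge, and C9 next to it carries the formal negative charge. In partner B, C2 and C4 share the double bond, with a methyl group on C2 and a cyanomethyl group on C4. Two bonds form, C1-C2 and C9-C4. C2-C4 drops to a single bond, and the drawn product has C1 doubly bonded to N3. The drawn product contains a five-membered ring.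

Now follow the forecast through these structures. The forecaster expected the alkene to be only weakly activated. It reasoned that the methyl group should be a weak donor. The forecaster argued that the cyano group should act on C4 only by induction, since one saturated carbon would insulate it from the double bond. The forecaster concluded that the donor character of the ylide would govern the barrier, and it guessed a figure for that height.

The forecaster expected the two forming bonds to be clearly unequal. It reasoned that C9-C4 should be the shorter contact, because C9 should carry the largest orbital coefficient and the formal negative charge, though it was probably mistaken about the coefficient, since this ylide's highest occupied orbital is usually taken to be largest on C1. The forecaster thought, probably mistakenly, that C4 would accept electron density somewhat better through the pull of the cyanomethyl group; such a pull usually makes the far carbon, here C2, the better acceptor. C1-C2 was thought to stay the longer contact, on the probably mistaken premise that C2 should be the more electron-rich carbon, which in this alkene is more likely C4. The forecaster expected a strongly exothermic reaction, and it reasoned that the transition state should therefore sit early on the path.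

Let us take the shape of the saddle point now and leave its height for the end. Turning to the calculation, the path has a single stage. The saddle point has a single imaginary frequency of 400i cm-1. Of the stretching of the two forming bonds in the imaginary mode, C1-C2 makes up 53%.

Now the two distances, one at a time. The optimised structure has C1-C2 at 2.38 Å at the transition state. The forecast of 2.45 Å for C1-C2 came out 0.07 Å too long, which counts as a hit. Across the forming ring it has C9-C4 at 2.49 Å. The forecast of 2.20 Å for C9-C4 came out 0.29 Å too short. For scale, the finished bonds stand at C1-C2 at 1.52 Å at the product end of the path and C9-C4 at 1.55 Å.

Distances alone leave open how far the bonding has come, and for that we need a second measure. By bond order is meant the Wiberg bond order in the IAO basis, by charge the IAO charge, at B3LYP-D3(BJ)/def2-SVP. The bond order of C1-C2 at the transition state, 0.25, and that of C9-C4, 0.24, are about the same. C1-C2 has covered 26% of the way to its product bond order at the transition state, and C9-C4 has covered 24% of the way to its product bond order. C1-C2 and C9-C4 are about equally far along at the transition state. The alkene bond and the link from N3 to the ylide end come with a C2-C4 bond order of 1.64 at the transition state and an N3-C9 bond order of 1.46. On average the two forming bonds stand at 25% of their change in bond order. The blind forecast that the transition state would be early holds: the transition state is early.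

That brings us to the energies. Unless something else is named, an energy here is an electronic energy at ωB97M-V/def2-TZVP on geometries from B3LYP-D3(BJ)/def2-SVP in the gas phase and a barrier is counted from the separated molecules. The overall step comes to a reaction energy of -76.6 kcal/mol at ωB97M-V/def2-TZVP//B3LYP-D3(BJ)/def2-SVP in the gas phase, in electronic energy, between the separate, relaxed molecules of the two sides.

What does it cost to reach the saddle point? Reshaping partner A takes 11.1 kcal/mol of electronic energy to distort partner A into its transition-state shape at B3LYP-D3(BJ)/def2-SVP in the gas phase. Partner B asks for 5.2 kcal/mol of electronic energy to distort partner B into its transition-state shape at B3LYP-D3(BJ)/def2-SVP in the gas phase. Against these costs stands an electronic interaction energy of -11.3 kcal/mol between the two distorted partners at the transition state at B3LYP-D3(BJ)/def2-SVP in the gas phase. The 11.1 kcal/mol of electronic energy to distort partner A, the 5.2 kcal/mol of electronic energy to distort partner B and the electronic interaction energy of -11.3 kcal/mol between them add up to the barrier of 5.0 kcal/mol in electronic energy above the separated molecules at B3LYP-D3(BJ)/def2-SVP in the gas phase.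

For the height you asked about, the calculation settles on a 7.8 kcal/mol barrier at ωB97M-V/def2-TZVP//B3LYP-D3(BJ)/def2-SVP in the gas phase, in electronic energy, above the separated molecules. The blind forecast of 10.0 kcal/mol for the barrier in electronic energy above the separated molecules at ωB97M-V/def2-TZVP//B3LYP-D3(BJ)/def2-SVP in the gas phase came out 2.2 kcal/mol too high.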